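`CCO[C:7]1=[CH:2][C@@H:9]2O[C@H:8]1[CH:1]=[CH:6]2`

An ethoxy group stands on C7, and C7 carries a double bond to C2, which bears one hydrogen. Each of these two alkene carbons is tied to a bridgehead: C7 to C8, C2 to C9. The bridgeheads C8 and C9 each hold one hydrogen and share a bridging oxygen. They are also linked through C1 and C6, the two carbons of the second double bond of the bicycle.

What becomes of these atoms? The step as drawn is `CCO[C:7]1=[CH:2][C@@H:9]2O[C@H:8]1[CH:1]=[CH:6]2>>CCO[C:7]#[CH:2].o1[cH:9][cH:6][cH:1][cH:8]1`. The step drawn here, read from left to right, is a retro-Diels-Alder loss of an alkyne from a 7-oxanorbornadiene to a furan. Two bonds break, C9-C2 and C8-C7. C7-C2 rises to a triple bond and leaves with the ethoxy group on it, while the oxygen, C8, C1, C6 and C9 remain joined as furan.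

What should this cost? The forecaster reasoned that opening the bicycle would release energy and that the aromatic ring of furan would add to that gain. Against this would stand the loss of two carbon-carbon sigma bonds, in exchange for one extra pi bond in the triple bond and one in the furan ring. The forecaster assumed that additions of this kind would run downhill in electronic energy, so the split should run uphill. The forecaster judged furan to be a poor diene, and it expected that to temper the cost.

And the barrier? It should be the climb for adding furan to an activated alkyne plus that cost, the forecaster reasoned, mistaking this alkyne for an activated dienophile when it bears only a pi donor, the ethoxy group.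

How high is the saddle point, then? For the count, what follows is electronic energy at ωB97M-V/def2-TZVP on geometries from B3LYP-D3(BJ)/def2-SVP in the gas phase wherever nothing else is named, with each barrier counted from the reactant at its lowest located minimum. The calculation finds a barrier in electronic energy above the reactant at its lowest located minimum at ωB97M-V/def2-TZVP//B3LYP-D3(BJ)/def2-SVP in the gas phase that comes to 48.5 kcal/mol. The blind forecast of 33.0 kcal/mol for the barrier in electronic energy above the reactant at its lowest located minimum at ωB97M-V/def2-TZVP//B3LYP-D3(BJ)/def2-SVP in the gas phase came out 15.5 kcal/mol too low.

Does the starting point of the count matter? The path has a minimum of its own at the reactant end, and that zero yields a barrier in electronic energy above the minimum at the reactant end of the path at ωB97M-V/def2-TZVP//B3LYP-D3(BJ)/def2-SVP in the gas phase that comes to 47.4 kcal/mol.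

What do other levels make of the same geometries? The barrier in electronic energy above the reactant at its lowest located minimum in the gas phase, always with the saddle point and the minima on both sides as optimised at B3LYP-D3(BJ)/def2-SVP, comes to 42.5 kcal/mol at B3LYP-D3(BJ)/def2-SVP, 44.3 kcal/mol at M06-2X/def2-TZVP, 47.4 kcal/mol at PBE0-D3(BJ)/def2-TZVP, 49.7 kcal/mol at ωB97X-D/def2-SVP and 48.5 kcal/mol at ωB97M-V/def2-TZVP. Measured from the level of the geometries, in electronic energy in the gas phase, the change from B3LYP-D3(BJ)/def2-SVP to M06-2X/def2-TZVP//B3LYP-D3(BJ)/def2-SVP raises the barrier, counted from the reactant at its lowest located minimum, by 1.9 kcal/mol. In the same way, in electronic energy in the gas phase, the change from B3LYP-D3(BJ)/def2-SVP to PBE0-D3(BJ)/def2-TZVP//B3LYP-D3(BJ)/def2-SVP raises the barrier, counted from the reactant at its lowest located minimum, by 5.0 kcal/mol. Finally, in electronic energy in the gas phase, the change from B3LYP-D3(BJ)/def2-SVP to ωB97X-D/def2-SVP//B3LYP-D3(BJ)/def2-SVP raises the barrier, counted from the reactant at its lowest located minimum, by 7.3 kcal/mol.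

Does a continuum around the molecule move the barrier? Four treatments are at hand. Going from the gas phase to a conductor-like polarizable continuum model of acetonitrile at B3LYP-D3(BJ)/def2-SVP, in electronic energy, moves the barrier, counted from the reactant at its lowest located minimum, by 0.7 kcal/mol, which counts as about the same. In the same solvent, going from the gas phase to the SMD (solvation model based on density) continuum model of acetonitrile at B3LYP-D3(BJ)/def2-SVP, in electronic energy, raises the barrier, counted from the reactant at its lowest located minimum, by 1.3 kcal/mol. Turning to the other solvent, going from the gas phase to a conductor-like polarizable continuum model of toluene at B3LYP-D3(BJ)/def2-SVP, in electronic energy, moves the barrier, counted from the reactant at its lowest located minimum, by 0.3 kcal/mol, which counts as about the same. With its second model, going from the gas phase to the SMD (solvation model based on density) continuum model of toluene at B3LYP-D3(BJ)/def2-SVP, in electronic energy, raises the barrier, counted from the reactant at its lowest located minimum, by 1.4 kcal/mol.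

Where does the step lead? The step comes with a reaction energy in electronic energy between the minima at the two ends of the path at B3LYP-D3(BJ)/def2-SVP in the gas phase that comes to 14.2 kcal/mol. The path also carries a reaction energy in electronic energy between the minima at the two ends of the path at ωB97M-V/def2-TZVP//B3LYP-D3(BJ)/def2-SVP in the gas phase that comes to 18.9 kcal/mol. The two sides have a reaction energy in electronic energy between the separate, relaxed molecules of the two sides at ωB97M-V/def2-TZVP//B3LYP-D3(BJ)/def2-SVP in the gas phase that comes to 23.3 kcal/mol. The blind forecast of 15.0 kcal/mol for the reaction energy in electronic energy between the separate, relaxed molecules of the two sides at ωB97M-V/def2-TZVP//B3LYP-D3(BJ)/def2-SVP in the gas phase came out 8.3 kcal/mol too low.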